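Which bonds change in `C[C:2]#[N+:8][O-:7].CC[C:9]#[C:4]C(=O)OC>>CC[c:9]1[o:7][n:8][c:2](C)[c:4]1C(=O)OC`, and how high is the barrier of this step?

Start with the bonds that have to be made: C2-C4 and O7-C9, two new bonds that form in the same step. Nothing breaks outright, since every atom bonded to a neighbour in the reactants stays bonded to that neighbour in the product. Three existing bonds change order instead: C2-N8, C4-C9 and N8-O7.

Now read the two partners, one at a time. In the partner that holds the nitrogen, C2 carries a methyl group and is joined by a triple bond to N8, and N8 is joined to O7. As drawn, N8 bears a positive formal charge and O7 a negative one, so the reacting chain C2, N8, O7 is three atoms long and has a carbon at one end and an oxygen at the other. The second partner has a carbon-carbon triple bond, C4-C9. C4 carries the methyl ester group and C9 carries the ethyl group.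

Two orientations are open to these partners, and the drawn product is the one with O7 on the carbon that bears the ethyl group. C2 therefore bonds to C4, the carbon with the ester group. The product holds a ring of five atoms: O7 is bonded to N8 and C9, N8 to C2, C2 to C4, and C4 to C9. Both formal charges are gone from the drawing, and C2-N8 and C4-C9 are now ring bonds. The methyl group, the ethyl group and the ester group all stay on their carbons. At the saddle point the reacting atoms form a ring of five atoms.

That leaves the height of the step.

Energies are electronic, at B3LYP-D3(BJ)/def2-SVP; the barrier is counted from the complex of the two partners; each number in a solvent rests on single points at the gas-phase geometries and is set against the gas phase; 0.5 kcal/mol or less counts as about the same.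

The calculation gives this step a barrier of 17.0 kcal/mol in the gas phase.

For acetonitrile, the conductor-like model leaves the barrier unchanged to the tenth of a kcal/mol; SMD raises it by 0.1 kcal/mol: both count as about the same as in the gas phase.

For toluene, the conductor-like model leaves the barrier unchanged to the tenth of a kcal/mol; SMD raises it by 0.5 kcal/mol: both count as about the same as in the gas phase.

Between the two solvents in the conductor-like model the barrier differs by 0.0 kcal/mol, which counts as about the same.

Charges are IAO charges.

The labelled atoms are C2, N8 and O7 of the partner that holds the nitrogen and C4 and C9 of the partner with the carbon-carbon triple bond: C2-C4 and O7-C9 form between them, and C2-N8, C4-C9 and N8-O7 change order.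

At the transition state the labelled atoms bear about as much charge, signs aside, as at the reactant end of the path.

In every 100 steps computed alike whose labelled atoms bear about as much charge, signs aside, at the transition state, acetonitrile in the conductor-like model lowers the barrier in 51, raises it in 16 and leaves it about the same in 33: this step belongs to the 33 with about the same barrier; in SMD acetonitrile leaves this step's barrier about the same.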